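Two bonds have to be made and one has to be broken in `C/[CH:1]=[N:5]/O.[H]/N=[C:3](/C)[OH:6]>>[H]/N=[C:3](/C)[C@H:1](C)[N:5](O)[OH:6]`: C3-C1 and O6-N5 form, and C3-O6 breaks. C1-N5 drops to a single bond. Let us walk through the structures on the board. In `C/[CH:1]=[N:5]/O`, C1 carries a methyl group and a hydrogen, and it is double-bonded to N5, which bears a hydroxyl group. In `[H]/N=[C:3](/C)[OH:6]`, C3 carries a methyl group, the hydroxyl oxygen O6 and a doubly bonded nitrogen with its hydrogen. In `[H]/N=[C:3](/C)[C@H:1](C)[N:5](O)[OH:6]`, C3 has kept its methyl group and that nitrogen and is joined to C1, and N5 now bears two hydroxyl groups, one of them through O6. So O6 goes over from C3 to N5, and C3 takes C1 as its new neighbour. The four atoms that react are C3, C1, N5 and O6, and at the transition state they form a ring of four atoms.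

We want heights and bond changes along the way, and for both we fix our terms here. Barriers are counted from the complex of the two partners; unless something else is named they are given in electronic energy, in the gas phase, at B3LYP-D3(BJ)/def2-SVP. The bond orders are of Wiberg's kind, in the IAO basis.

We start at the reactant end of the path and keep our eyes on C3-C1, O6-N5 and C3-O6. At 1% of the stretch of the path in which the bonds change the electronic energy at B3LYP-D3(BJ)/def2-SVP in the gas phase is 30.2 kcal/mol above the complex of the two partners, with C3-C1 at 2.35 Å (bond order 0.06), O6-N5 at 2.39 Å (0.01), C3-O6 at 1.40 Å (0.97).

Where does the transition state lie? The transition state comes at 57% of the stretch of the path in which the bonds change. How high is that saddle point? The climb comes out as a barrier of 90.6 kcal/mol in electronic energy above the complex of the two partners at B3LYP-D3(BJ)/def2-SVP in the gas phase. Beside it stands a barrier of 96.3 kcal/mol in electronic energy above the complex of the two partners at ωB97M-V/def2-TZVP//B3LYP-D3(BJ)/def2-SVP in the gas phase.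

How far have the three bonds moved in bond order at the transition state? The three forming and breaking bonds have made 59% of their change in bond order at the transition state, on average: by that measure (under 40% early, over 60% late) it is central; where it lies on the way, in per cent of the stretch, is another measure. How do O6-N5 and C3-O6 each stand against C3-C1 there? At the transition state, O6-N5 is less advanced than C3-C1, and at the transition state, C3-O6 is less advanced than C3-C1.

Do the two new bonds, C3-C1 and O6-N5, change together or one after the other? Along the path C3-C1 changes before O6-N5. C3-C1 is half changed at 38% of the stretch of the path in which the bonds change, and O6-N5 is half changed at 61% of that stretch. For the bond that breaks, C3-O6 is half changed at 53% of that stretch. The path runs in one stage.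

We read C3-C1, O6-N5 and C3-O6 again: at 99% of the stretch of the path in which the bonds change the electronic energy at B3LYP-D3(BJ)/def2-SVP in the gas phase is 57.4 kcal/mol above the complex of the two partners, with C3-C1 at 1.55 Å (bond order 0.94), O6-N5 at 1.61 Å (0.88), C3-O6 at 2.22 Å (0.05). The point at 99% of that stretch is not the path's end: its energy stands 20.2 kcal/mol above the minimum at the product end of the path. The calculation gives a 37.2 kcal/mol reaction energy in electronic energy between the minima at the two ends of the path at B3LYP-D3(BJ)/def2-SVP in the gas phase.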